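Notes to self on one step: `O=C1CC[N+:9](=[CH2:4])[N-:2]1.FC(F)C[C:7]#[CH:3]>>O=C1CC[N:9]2[CH2:4][C:7](CC(F)F)=[CH:3][N:2]12`. The forecaster thought of a rigid cyclic dipole that would react readily.

The step drawn here, read from left to right, is a 1,3-dipolar cycloaddition of an azomethine imine to an alkyne. Partner A is `[CH2:4]=[N+:9]1CCC(=O)[N-:2]1`, which bears N2, C4 and N9, and partner B is `[CH:3]#[C:7]CC(F)F`, which bears C3 and C7.

Reading the drawing first. Partner A is built on a five-membered ring that holds a carbonyl group. N2 and N9 are neighbours in that ring, N2 carries the formal negative charge and is bonded to the carbonyl carbon, and N9 carries the formal positive charge and a double bond out to the methylene carbon C4. Partner B has a triple bond at the end of a chain: C3 carries only its hydrogen, while C7 carries a two-carbon chain that ends in two fluorines. Two bonds form, C4-C7 and N2-C3, and a new ring closes through N9, C4, C7, C3 and N2. C4-N9 drops to a single bond, and C7-C3 ends as a double bond. N2 and N9 stay bonded to each other, so the product is bicyclic.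

Now the forecast, from the structures alone. The forecaster reasoned that the two fluorines would pull electron density out of the alkyne and make it a slightly better acceptor. It expected that effect and the reactive cyclic dipole to take a little off the barrier. It also expected a small extra cost from bending the alkyne and from bringing the substituted carbon C7 toward the dipole. The forecaster then guessed a single figure for the barrier from those opposing effects. The two forming contacts should both stay long of covalent values at the transition state, and the forecaster guessed a length for each. The alkyne should be only slightly bent, and the dipole should hardly pyramidalize. The forecaster concluded that the transition state would be early because the ring formation should be strongly exothermic.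

Now to the calculation, one contact at a time. The optimised transition state has C4-C7 measuring 2.20 Å at the transition state. The forecast of 2.30 Å for C4-C7 was 0.10 Å too long, which counts as a hit. On the nitrogen side the same structure has N2-C3 measuring 2.21 Å. The forecast of 2.20 Å for N2-C3 was 0.01 Å too short, which counts as a hit. For scale, the finished product has C4-C7 measuring 1.52 Å at the product end of the path and N2-C3 measuring 1.38 Å.

How far have the bonds come at the saddle point? By bond order is meant the Wiberg bond order in the IAO basis, by charge the IAO charge, at B3LYP-D3(BJ)/def2-SVP. The two new contacts carry a bond order of 0.33 for C4-C7 at the transition state and a bond order of 0.29 for N2-C3. The two bonds of the starting molecules stand at a bond order of 1.40 for C4-N9 and a bond order of 2.50 for C7-C3. Put as progress, C4-C7 stands at 33% of its change in bond order, and N2-C3 stands at 26% of its change in bond order. On average the two forming bonds stand at 29% of their change in bond order. Along the path the bonds change in one stage. The blind forecast that the transition state would be early holds: the transition state is early.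

That leaves the energies. Energies are given in electronic energy at ωB97M-V/def2-TZVP//B3LYP-D3(BJ)/def2-SVP in the gas phase and a barrier is counted from the separated molecules, unless something else is named. The ring closure as a whole comes with a reaction energy that comes to -59.4 kcal/mol in electronic energy between the separate, relaxed molecules of the two sides at ωB97M-V/def2-TZVP//B3LYP-D3(BJ)/def2-SVP in the gas phase. What does it cost the two molecules to reach the saddle-point shape? The electronic distortion energy of partner A at B3LYP-D3(BJ)/def2-SVP in the gas phase, 12.0 kcal/mol, is larger than that of partner B, 10.8 kcal/mol. Against those costs stands an electronic interaction energy of -18.4 kcal/mol between the two distorted partners at the transition state at B3LYP-D3(BJ)/def2-SVP in the gas phase. The climb itself is a 4.3 kcal/mol barrier in electronic energy above the separated molecules at B3LYP-D3(BJ)/def2-SVP in the gas phase. Next comes a 9.4 kcal/mol barrier in electronic energy above the separated molecules at ωB97M-V/def2-TZVP//B3LYP-D3(BJ)/def2-SVP in the gas phase. The blind forecast of 16.0 kcal/mol for the barrier in electronic energy above the separated molecules at ωB97M-V/def2-TZVP//B3LYP-D3(BJ)/def2-SVP in the gas phase was 6.6 kcal/mol too high.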